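`C[N:1](C)[C:3](=O)[C:4](C)(C)[OH:8]`

Two methyl groups sit on N1, while two further methyl groups and the hydroxyl oxygen O8 sit on C4, the carbon next to the carbonyl carbon C3, in the step `C[N:1](C)[C:3](=O)[C:4](C)(C)[OH:8]>>C[N:1](C)[C:4](C)(C)[C:3](=O)[OH:8]`. The bonds that change in this step: a carbon-nitrogen bond forms, a carbon-oxygen bond forms, a carbon-nitrogen bond breaks and a carbon-oxygen bond breaks; the members of its class, steps that start from one molecule, drawn from two public data sets and recomputed here, share this pattern. The sorting looks at the changing bonds and at which of them share an atom, at nothing beyond in the molecule; the members hold up to 10 non-hydrogen atoms. The reactant is an alpha-hydroxy amide: N1 is the nitrogen of a dimethylamide group, bonded to C3, and C3 also bears the carbonyl oxygen and the bond to C4. O8 carries a hydrogen, and N1 carries none. C4 bears no hydrogen either: its four neighbours are C3, O8 and the two methyl carbons. N1-C3 breaks and C4-N1 forms, which shifts the nitrogen from the carbonyl carbon to its neighbour. C4-O8 breaks and C3-O8 forms, which shifts the hydroxyl oxygen from C4 to the carbonyl carbon. At the saddle point the reacting atoms form a ring of four atoms. The product is an amino acid: C3 now heads a carboxylic acid group, with O8 as its hydroxyl oxygen, and C4 bears the dimethylamino group through N1. The geometries come from B3LYP-D3(BJ)/def2-SVP; the barriers, electronic energies in the gas phase, count from the minimum at the reactant end of the path. This step's barrier reads 77.4 kcal/mol at B3LYP-D3(BJ)/def2-SVP and 77.9 kcal/mol at ωB97M-V/def2-TZVP, a move by +0.5 kcal/mol. For that change the class's median is +1.4 kcal/mol over 107 steps computed alike; eight of ten lie between -1.9 kcal/mol and +6.9 kcal/mol; this step lies inside that span. Here the allowance outweighs the class's median move, +1.4 kcal/mol; what carries over to a next step computed alike is the barrier at B3LYP-D3(BJ)/def2-SVP plus the class's median, with an allowance of 5.5 kcal/mol, as an estimate of the barrier at ωB97M-V/def2-TZVP: of the steps counted, eight of ten or more bear that out. If nothing is added, this step's barrier at B3LYP-D3(BJ)/def2-SVP is 0.5 kcal/mol off the one at ωB97M-V/def2-TZVP; the sum with the median, 78.8 kcal/mol, is 0.9 kcal/mol off, within the allowance; here the barrier at B3LYP-D3(BJ)/def2-SVP taken as it is lies nearer than the sum. This step is one of the 107 steps counted.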